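What does it take to slip the carbon-nitrogen double bond of a small imine into the bond between an amidine carbon and its dimethylamino group?

The two reactants are the imine `[H]/[N:1]=[CH:9]\C` and the amidine `[H]/N=[C:3](\C)[N:5](C)C`. In the imine, N1 carries a hydrogen and C9 carries a hydrogen and a methyl group. In the amidine, C3 holds a methyl group, a double bond to an unlabelled nitrogen, and the dimethylamino nitrogen N5. The product is one molecule, `[H]/N=[C:3](\C)[NH:1][CH:9](C)[N:5](C)C`. Set side by side, the drawings say what has to change. N5-C9 forms and C3-N1 forms. N5-C3 breaks. C9-N1 drops to a single bond. The dimethylamino group is on C9 in the product, and N1 sits between C3 and C9. The four reacting atoms, N1, C9, N5 and C3, make a ring of four atoms at the transition state.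

That leaves several things open. How close have the two pairs of atoms come at the saddle point? How much of the old bond N5-C3 remains there? Which of the changing bonds has come further? And how high is the barrier for such a four-membered arrangement?

Bond orders (Wiberg, IAO basis) and IAO charges are ours, at B3LYP-D3(BJ)/def2-SVP on the geometries of the RGD1 data set. The saddle point and the energies are that set's own: electronic energies at B3LYP-D3/TZVP in the gas phase, each side as the set optimised it, each molecule on its own. The set assigned the saddle point to this reaction with a trained classifier, and it reports no path followed from it at a DFT level.

The optimised saddle point shows 1.61 Å for N5-C9 and 1.97 Å for C3-N1 and 1.62 Å for N5-C3 at the transition state. The bond orders tell how these distances translate into bonding: the bond order of C3-N1 at the transition state, 0.43, is smaller than that of N5-C9, 0.77. The bond that breaks has a bond order of 0.76 for N5-C3 at the transition state, and the former double bond has a bond order of 1.13 for C9-N1.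

On how much of its change each bond has made: N5-C9 stands at 78% of its change in bond order, and C3-N1 stands at 37% of its change in bond order. For the bond that breaks, N5-C3 stands at 35% of its change in bond order. Among the two bonds at N5, N5-C9 is further along than N5-C3 at the transition state. For the two bonds at C3, at the transition state, C3-N1 and N5-C3 are about equally far along. How even is the whole picture? The analysis returns a synchronicity of 0.73 at the transition state, and on average the three forming and breaking bonds stand at 50% of their change in bond order at the transition state. As for where the saddle point stands between the two sides, the transition state is central.

Now the energies. The calculation finds a barrier above the separate reactants that comes to 50.5 kcal/mol. The two sides compare through a -15.8 kcal/mol reaction energy. For the way back there is a reverse barrier above the product that comes to 66.3 kcal/mol.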